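Question: for the step `CC(=O)O[C:4]1=[CH:6][C:9](=O)[C@H:2]1Cl>>CC(=O)O/[C:4]([CH:6]=[C:9]=O)=[CH:2]/Cl`, which bonds change, how high is the barrier, and where on the path does the transition state lie?

Answer: C2, the one saturated carbon of the four-membered ring, bears a chlorine and a hydrogen. One neighbour of C2 in the ring is C9, the ring carbonyl carbon, with its doubly bonded oxygen. The other neighbour is C4, which bears the oxygen of the ester group. C4 is joined by the ring double bond to C6, and C6 bears a hydrogen. The ring is made of these four carbons and no others. The drawn product has no ring: C4 still bears the ester oxygen, C2 still bears the chlorine, and C9 still bears its oxygen at the end of a chain that runs through C6. Comparing the two drawings, C9-C2 breaks, C6-C4 drops to a single bond, C9-C6 rises to a double bond and C4-C2 rises to a double bond.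

As drawn, from left to right, this step is an electrocyclic ring opening of a cyclobutenone to a vinylketene.

From the structures alone, one would expect the chlorine on C2 to decide the height of the barrier. Although the drawn product has the chlorine turned inward, cis to C6, the forecaster mistakenly pictured the chlorine turning outward as the ring opens. It reasoned that a lone pair of the chlorine would then feed into the breaking bond and ease the break. The forecaster judged that the ester oxygen on C4 should have a small effect on the climb. The forecaster assumed a barrier for a bare cyclobutenone as its starting value, and it reasoned that the chlorine would bring that value down. The forecaster expected the two ends of the path to lie close in energy, and it concluded that the transition state should sit midway along the path. The forecaster also reasoned that bond breaking and the rotations of the ring ends should happen together in a single concerted passage, with no intermediate on the way.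

Two conventions are needed before the path can be followed. For the energies, unless something else is named, an energy here is an electronic energy at B3LYP-D3(BJ)/def2-SVP in the gas phase, and a barrier is counted from the minimum at the reactant end of the path. For the bonds, by bond order is meant the Wiberg bond order in the IAO basis, by charge the IAO charge.

The bond to watch is C9-C2, the link between the carbonyl carbon and the chlorine-bearing carbon. On the climb in the calculation, at 22% of the stretch of the path in which the bonds change the electronic energy at B3LYP-D3(BJ)/def2-SVP in the gas phase is 19.7 kcal/mol above the minimum at the reactant end of the path, with C9-C2 at 1.85 Å (bond order 0.70). The next thing to look at is the progress of this same link along the stretch. C9-C2 reaches half of its change at 47% of the stretch of the path in which the bonds change.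

Where does the transition state lie? The transition state comes at 57% of that stretch. The blind forecast that the transition state would be central does not hold: judged by how far the bond changes have come, the transition state is late.

How high is the pass? The calculation puts the climb at a 29.7 kcal/mol barrier in electronic energy above the minimum at the reactant end of the path at B3LYP-D3(BJ)/def2-SVP in the gas phase. Beside it stands a 32.9 kcal/mol barrier in electronic energy above the minimum at the reactant end of the path at ωB97M-V/def2-TZVP//B3LYP-D3(BJ)/def2-SVP in the gas phase. On the height, the blind forecast of 25.0 kcal/mol for the barrier in electronic energy above the minimum at the reactant end of the path at B3LYP-D3(BJ)/def2-SVP in the gas phase lies 4.7 kcal/mol under the calculated value.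

What of the course of the path as a whole? The blind forecast that the path would run in one stage holds: along the path the bonds change in one stage.

What remains to look at is C9-C2 on the other side of the saddle point. Past the transition state, at 99% of the stretch of the path in which the bonds change the electronic energy at B3LYP-D3(BJ)/def2-SVP in the gas phase is 19.3 kcal/mol above the minimum at the reactant end of the path, with C9-C2 at 2.55 Å (bond order 0.11). At 99% of that stretch the path is not yet at its end: the energy there lies 19.6 kcal/mol above the minimum at the product end of the path. The path as a whole has a reaction energy of -0.3 kcal/mol in electronic energy between the minima at the two ends of the path at B3LYP-D3(BJ)/def2-SVP in the gas phase. This step's reaction energy is better taken from ωB97M-V/def2-TZVP, which on the same geometries gives +2.7 kcal/mol. In electronic energy the step is therefore uphill, not downhill.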